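`NN(N)[CH:9]1C[CH2:1]1.[OH2:6]`

Four bonds change in this step: C9-H6 and C1-O6 form, O6-H6 and C9-C1 break. The reaction as drawn is `NN(N)[CH:9]1C[CH2:1]1.[OH2:6]>>NN(N)[CH2:9]C[CH2:1][OH:6]`.

Reading the structures. The ring compound `NN(N)[CH:9]1C[CH2:1]1` is a cyclopropane, and C9 and C1 are two of its three ring carbons. C9 carries the nitrogen that itself bears two amino groups; C1 is a plain methylene. The other reactant is water, `[OH2:6]`. In the product `NN(N)[CH2:9]C[CH2:1][OH:6]` the ring is open: C1 holds the hydroxyl group, C9 holds the former H6, and the untouched ring carbon sits between them as the middle of a three-carbon chain. So water is added across one ring bond, oxygen to the methylene carbon and hydrogen to the nitrogen-bearing carbon. The reacting atoms C9, C1, O6 and H6 close a ring of four atoms at the transition state.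

Questions to put to the saddle point. How wide is the gap between the two carbons there? Where does H6 sit between O6 and C9? Which of the four changes has come furthest?

Distances come next. The calculation gives C9-H6 at 1.55 Å and C1-O6 at 2.19 Å and O6-H6 at 1.10 Å and C9-C1 at 2.26 Å at the transition state.

Distances alone do not tell me how much bonding is left, so I turn to bond orders; the bond orders are of Wiberg's kind, in the IAO basis and the charges are IAO charges, at B3LYP-D3(BJ)/def2-SVP on the data set's geometries. For the ring bond the calculation gives C9-C1 with a bond order of 0.24 at the transition state, and as a share of its change, C9-C1 has made 76% of its change in bond order. The three bonds involving water read like this: C9-H6 has made 35% of its change in bond order, C1-O6 has made 38% of its change in bond order, and O6-H6 has made 39% of its change in bond order. Setting the ring bond beside the new bond at the same carbon: at the transition state, C9-C1 is further along than C9-H6. For the two new bonds, C1-O6 and C9-H6 are about equally far along at the transition state. How even is the set of four? The calculation gives a synchronicity of 0.80 at the transition state, and the four forming and breaking bonds have made 47% of their change in bond order on average at the transition state. On where the saddle point stands between the two sides: this is a central transition state.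

Where does the charge sit on the two carbons once the ring bond has changed this much? The calculation puts -0.30 e on C9 at the transition state and -0.04 e on C1.

Now the energies, with the convention noted once: energies are given in electronic energy at B3LYP-D3/TZVP in the gas phase, unless something else is named, and a barrier is counted from the separate reactants, each as the data set optimised it on its own. Bond orders and charges are ours, at B3LYP-D3(BJ)/def2-SVP on the geometries of the RGD1 data set; the energies are that set's own, at B3LYP-D3/TZVP; the set assigned the saddle point to this reaction with a trained classifier, and it reports no path followed from it at a DFT level. How high is the climb? The calculation gives a barrier of 75.8 kcal/mol in electronic energy at B3LYP-D3/TZVP in the gas phase (above the separate reactants, each as the data set optimised it on its own). How do the two sides compare? The result is a -21.2 kcal/mol reaction energy in electronic energy at B3LYP-D3/TZVP in the gas phase (between the molecules of the two sides, each as the data set optimised it on its own). For the way back, from the open-chain alcohol to ring plus water, the calculation gives a reverse barrier of 97.0 kcal/mol in electronic energy at B3LYP-D3/TZVP in the gas phase (above the product as the data set optimised it on its own).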